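Student: How close can somebody get to the transition state of this hydrogen shuffle in ethyl glycolate with nothing but the drawn structures?

The forecaster could see the reactant `CCO[C:1](=[O:9])[CH2:3][OH:6]`, the product `CCO[C@@H:1]([OH:9])[CH:3]=[O:6]` and the list of bonds that change. It could see no energy, no distance and no geometry from any calculation.

Start, as it did, from the drawing. C3 carries the hydrogen H3 and the hydroxyl oxygen O6, which in turn carries H6. C3 is joined directly to C1, the carbon of the ester group, whose doubly bonded oxygen is O9. Two hydrogens move. C3-H3 breaks and C1-H3 forms. O6-H6 breaks and O9-H6 forms. In the drawn structures C3-O6 rises to a double bond and C1-O9 drops to a single bond.

The forecaster reasoned that H3 would have to bridge two carbons that are direct neighbours, so that both of its bonds should be bent and stretched. It reasoned that no acid or base was there to relay either hydrogen. The ester carbon was thought to be a poor acceptor for a hydride, since the ethoxy group should feed electron density into the carbonyl group. The forecaster judged the product to be the less stable side. From all this it expected a high barrier. It reasoned that an uphill step should have a transition state that looks like the product. H3 should then sit somewhat closer to C1 than to C3, and the forecaster guessed its two bond lengths on that assumption.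

Now the geometry of the saddle point. The reacting atoms form a ring of six atoms, and the calculation gives C1-H3 at 1.55 Å and O9-H6 at 1.03 Å and C3-H3 at 1.39 Å and O6-H6 at 1.70 Å at the transition state. For reference, the two ends of the path show a C3-H3 distance of 1.11 Å at the reactant end of the path and a C1-H3 distance of 1.11 Å at the product end of the path.

How far has each bond come? A convention is needed here: by bond order is meant the Wiberg bond order in the IAO basis, by charge the IAO charge, at B3LYP-D3(BJ)/def2-SVP. For the proton between the oxygens, O6-H6 stands at 84% of its change in bond order at the transition state, and O9-H6 stands at 81% of its change in bond order. For the hydrogen between the carbons, C3-H3 stands at 51% of its change in bond order, and C1-H3 stands at 36% of its change in bond order. On the sequence, along the path C3-H3 lags behind O6-H6, and along the path O9-H6 changes before C1-H3. Over the whole set, the four forming and breaking bonds have made 63% of their change in bond order on average at the transition state.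

Only now do the energies come in, and they too need a convention: unless something else is named, an energy here is an electronic energy at ωB97M-V/def2-TZVP on geometries from B3LYP-D3(BJ)/def2-SVP in the gas phase, and a barrier is counted from the minimum at the reactant end of the path. The calculation gives a reaction energy of 19.7 kcal/mol in electronic energy between the minima at the two ends of the path at ωB97M-V/def2-TZVP//B3LYP-D3(BJ)/def2-SVP in the gas phase. For the climb to the saddle point, on this one geometry the barrier in electronic energy above the minimum at the reactant end of the path in the gas phase comes to 56.8 kcal/mol at B3LYP-D3(BJ)/def2-SVP, 60.5 kcal/mol at M06-2X/def2-TZVP and 59.5 kcal/mol at ωB97M-V/def2-TZVP.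

That leaves the verdicts, guess by guess. On the height: the blind forecast of 57.0 kcal/mol for the barrier in electronic energy above the minimum at the reactant end of the path at ωB97M-V/def2-TZVP//B3LYP-D3(BJ)/def2-SVP in the gas phase came out 2.5 kcal/mol too low. On the forming bond to carbon: the blind forecast of 1.30 Å for C1-H3 at the transition state came out 0.25 Å too short. On the breaking bond to carbon: the forecast of 1.40 Å for C3-H3 came out 0.01 Å too long, which counts as a hit. On the look of the saddle point: the blind forecast that the transition state would be late holds: this is a late transition state.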